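`C/[N:1]=[N:8]/[N:6]=[C:2](\C)O`

Look at the ring of atoms in which the bonds change: N1, N8, N6 and C2. At the saddle point these reacting atoms form a ring of four atoms. You start from the open chain `C/[N:1]=[N:8]/[N:6]=[C:2](\C)O`. Read it from one end. N1 carries a methyl group and is drawn with a double bond to N8. N8 is singly bonded to N6, and N6 is doubly bonded to C2, which bears a methyl group and a hydroxyl group. What has to happen for the chain to close? The two ends must meet: C2-N1 forms. Follow the other bonds into `C[N:1]1[N:8]=[N:6][C:2]1(C)O`. C2-N6 drops to a single bond, N8-N6 rises to a double bond, and N8-N1 drops to a single bond. Nothing breaks; one bond is new and three change their order. The whole step is `C/[N:1]=[N:8]/[N:6]=[C:2](\C)O>>C[N:1]1[N:8]=[N:6][C:2]1(C)O`.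

Now you need an energy, and an energy needs a convention. Here it is: the level is B3LYP-D3(BJ)/def2-SVP in the gas phase and the energies are given in electronic energy, unless something else is named; a barrier is counted from the minimum at the reactant end of the path.

How high is the climb to the saddle point? On its own geometries the calculation gives a 28.0 kcal/mol barrier in electronic energy above the minimum at the reactant end of the path at B3LYP-D3(BJ)/def2-SVP in the gas phase. And where does the path end? The closed product comes with a reaction energy of 15.4 kcal/mol in electronic energy between the minima at the two ends of the path at B3LYP-D3(BJ)/def2-SVP in the gas phase.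

A barrier is always a barrier at some level. How does this one move when you keep the geometries and change the level? Begin with the closest relative, the same level without its dispersion term. There you find a 28.6 kcal/mol barrier in electronic energy above the minimum at the reactant end of the path at B3LYP/def2-SVP//B3LYP-D3(BJ)/def2-SVP in the gas phase. As for the term itself, at B3LYP-D3(BJ)/def2-SVP, in electronic energy, the D3(BJ) dispersion term moves the barrier, counted from the minimum at the reactant end of the path, by 0.6 kcal/mol, which counts as about the same. The reaction energy goes with it as a reaction energy of 16.6 kcal/mol in electronic energy between the minima at the two ends of the path at B3LYP/def2-SVP//B3LYP-D3(BJ)/def2-SVP in the gas phase.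

Next you change both functional and basis set. A single point yields a 30.1 kcal/mol barrier in electronic energy above the minimum at the reactant end of the path at M06-2X/def2-TZVP//B3LYP-D3(BJ)/def2-SVP in the gas phase. Which way is that? Set against B3LYP-D3(BJ)/def2-SVP, M06-2X/def2-TZVP//B3LYP-D3(BJ)/def2-SVP raises the barrier, counted from the minimum at the reactant end of the path, by 2.1 kcal/mol, both in electronic energy in the gas phase. For the two ends of the path the same level has a reaction energy of 13.5 kcal/mol in electronic energy between the minima at the two ends of the path at M06-2X/def2-TZVP//B3LYP-D3(BJ)/def2-SVP in the gas phase.

One level remains. Its answer for the closure is a 27.8 kcal/mol barrier in electronic energy above the minimum at the reactant end of the path at ωB97M-V/def2-TZVP//B3LYP-D3(BJ)/def2-SVP in the gas phase, and for the two minima a reaction energy of 11.7 kcal/mol in electronic energy between the minima at the two ends of the path at ωB97M-V/def2-TZVP//B3LYP-D3(BJ)/def2-SVP in the gas phase. And the shift? Set against B3LYP-D3(BJ)/def2-SVP, ωB97M-V/def2-TZVP//B3LYP-D3(BJ)/def2-SVP moves the barrier, counted from the minimum at the reactant end of the path, by 0.2 kcal/mol, which counts as about the same, both in electronic energy in the gas phase.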